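What sits on the reacting atoms? In the hydrogen member, `[H]/[N:7]=[N:9]/[C:8](N)([NH2:3])[NH:4]C`, carbon C8 carries four nitrogen substituents: the diazene nitrogen N9, a spectator amino group, the methylamino nitrogen N4 with its hydrogen H4, and the amino nitrogen N3. In the methyl member, `[H]/[N:7]=[N:9]/[C:8](N)([NH:4]C)[NH:3]C`, N3 bears a methyl group in place of one hydrogen. Nothing else is changed.

Where does the change sit relative to the bonds that change? Set reactant and product side by side: `[H]/[N:7]=[N:9]/[C:8](N)([NH2:3])[NH:4]C>>C/[N:4]=[C:8](\N)[N:9]([NH2:7])[NH2:3]`. N7-H4 forms and N4-H4 breaks. N9-N3 forms and C8-N3 breaks. The varied group stands on N3 itself, an atom of one forming and one breaking bond. The reacting atoms make a ring of six at the saddle point.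

What would one expect from the structures alone? The forecaster pictured N3 bridging C8 and N9 at the saddle point. It reasoned that a methyl-bearing nitrogen would donate more readily toward N9 and would leave C8 more readily. The forecaster judged the hydrogen transfer to be alike in both members. It therefore expected the methylamino group to migrate with the lower barrier.

How high are the two barriers? For all energies here, the level is B3LYP-D3/TZVP in the gas phase and the energies are given in electronic energy, unless something else is named; a barrier is counted from the reactant as the data set optimised it on its own. The energies are the RGD1 data set's own, at B3LYP-D3/TZVP; the set assigned each saddle point to its reaction with a trained classifier and reports no path followed from any of them at a DFT level; bond orders and charges are ours, at B3LYP-D3(BJ)/def2-SVP on the data set's geometries. On the two barriers: the blind forecast that the methyl member would have the lower barrier does not hold: the barrier in electronic energy at B3LYP-D3/TZVP in the gas phase (above the reactant as the data set optimised it on its own) for the hydrogen member, 52.9 kcal/mol, and that for the methyl member, 52.0 kcal/mol, are about the same. From one member to the other, the barrier in electronic energy at B3LYP-D3/TZVP in the gas phase (above the reactant as the data set optimised it on its own) of the methyl member and that of the hydrogen member lie 0.9 kcal/mol apart, which counts as about the same.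

What does the saddle point of each member show? The calculation gives lengths of 1.07 Å for N7-H4 and 2.12 Å for N9-N3 and 1.70 Å for N4-H4 and 1.78 Å for C8-N3 at the transition state of the hydrogen member. For the other member it gives lengths of 1.08 Å for N7-H4 and 2.10 Å for N9-N3 and 1.68 Å for N4-H4 and 1.73 Å for N3-C8 at the transition state of the methyl member.

The methyl group stands on N3. The bond to ask about next is the one between N3 and C8: N3-C8 at the transition state of the methyl member, 1.73 Å, is shorter than C8-N3 at the transition state of the hydrogen member, 1.78 Å. For the remaining quantities, the two members are about the same in the N7-H4 distance, the N9-N3 distance, the N4-H4 distance, the mean share of their change in bond order that the four forming and breaking bonds have made and the synchronicity, all at the transition state.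

How far has each bond come? Here the bond orders are of Wiberg's kind, in the IAO basis, at B3LYP-D3(BJ)/def2-SVP on the data set's geometries. In the hydrogen member, N4-H4 and N7-H4 are about equally far along at the transition state of the hydrogen member, and N4-H4 is further along than C8-N3 at the transition state of the hydrogen member. Against the new nitrogen-nitrogen bond, N7-H4 is further along than N9-N3 at the transition state of the hydrogen member. Turning to the other member, at the transition state of the methyl member, N4-H4 and N7-H4 are about equally far along, and at the transition state of the methyl member, N3-C8 is less advanced than N4-H4. Likewise, at the transition state of the methyl member, N7-H4 is further along than N9-N3.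

How do the two sides of each step compare in energy? The calculation finds that the reaction energy in electronic energy at B3LYP-D3/TZVP in the gas phase (between the molecules of the two sides, each as the data set optimised it on its own) for the hydrogen member, 3.8 kcal/mol, is higher than that for the methyl member, 1.2 kcal/mol.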